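How high is the barrier of the step `C[C@]1([N+](=O)[O-])C[C@:2]2(C)[N:5]=[N:4][C@H:8]1[N:6]=[N:9]2>>C[C@]1([N+](=O)[O-])C[C:2](C)=[N:5][N:4]=[CH:8]1.[N:6]#[N:9]`, and how far does that number differ from one level of theory to the next?

Two bonds have to break, C2-N9 and N6-C8, and no new bond joins atoms that were apart. What has to be made lies in bonds already present: C2-N5 and C8-N4 each rise to a double bond, N9-N6 rises to a triple bond, and N4-N5 drops to a single bond. In the reactant, C2 and C8 are the bridgeheads. C2 carries a methyl group, C8 a hydrogen, and three two-atom bridges join them: N4-N5, N9-N6 and a carbon bridge whose carbon on C8 bears a methyl and a nitro group. A six-membered ring remains once the dinitrogen molecule has gone. The step drawn here, read from left to right, is a retro-Diels-Alder loss of dinitrogen from the bicyclic adduct of an azine and an alkene.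

The saddle point and the minima on both sides were optimised at B3LYP-D3(BJ)/def2-SVP in the gas phase, and each other level below is a single point on those geometries. What barrier does that level give? What does the dispersion term contribute to it? Which numbers come with a change of basis set, and which with a change of functional?

Energies are given in electronic energy at B3LYP-D3(BJ)/def2-SVP in the gas phase, unless something else is named, and a barrier is counted from the reactant at its lowest located minimum. The calculation finds a barrier of 8.5 kcal/mol in electronic energy above the reactant at its lowest located minimum at B3LYP-D3(BJ)/def2-SVP in the gas phase. For the whole step it gives a reaction energy of -34.3 kcal/mol in electronic energy between the separate, relaxed molecules of the two sides at B3LYP-D3(BJ)/def2-SVP in the gas phase.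

Now the dispersion term comes off while the basis set stays. This single point yields a barrier of 8.2 kcal/mol in electronic energy above the reactant at its lowest located minimum at B3LYP/def2-SVP//B3LYP-D3(BJ)/def2-SVP in the gas phase. Its companion for the whole step is a reaction energy of -39.6 kcal/mol in electronic energy between the separate, relaxed molecules of the two sides at B3LYP/def2-SVP//B3LYP-D3(BJ)/def2-SVP in the gas phase. At B3LYP-D3(BJ)/def2-SVP, in electronic energy, the D3(BJ) dispersion term moves the barrier, counted from the reactant at its lowest located minimum, by 0.3 kcal/mol, which counts as about the same.

Then the basis set changes while the rest of the level stays. This calculation has a barrier of 7.2 kcal/mol in electronic energy above the reactant at its lowest located minimum at B3LYP-D3(BJ)/def2-TZVP//B3LYP-D3(BJ)/def2-SVP in the gas phase. The step as a whole comes to a reaction energy of -39.6 kcal/mol in electronic energy between the separate, relaxed molecules of the two sides at B3LYP-D3(BJ)/def2-TZVP//B3LYP-D3(BJ)/def2-SVP in the gas phase. Going from B3LYP-D3(BJ)/def2-SVP to B3LYP-D3(BJ)/def2-TZVP//B3LYP-D3(BJ)/def2-SVP, in electronic energy in the gas phase, lowers the barrier, counted from the reactant at its lowest located minimum, by 1.3 kcal/mol.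

Two levels remain, each with another functional. The first of them also brings another basis set. That single point shows a barrier of 10.1 kcal/mol in electronic energy above the reactant at its lowest located minimum at M06-2X/6-311+G(d,p)//B3LYP-D3(BJ)/def2-SVP in the gas phase. Over the whole step it shows a reaction energy of -38.1 kcal/mol in electronic energy between the separate, relaxed molecules of the two sides at M06-2X/6-311+G(d,p)//B3LYP-D3(BJ)/def2-SVP in the gas phase. Going from B3LYP-D3(BJ)/def2-SVP to M06-2X/6-311+G(d,p)//B3LYP-D3(BJ)/def2-SVP, in electronic energy in the gas phase, raises the barrier, counted from the reactant at its lowest located minimum, by 1.6 kcal/mol.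

The second of them uses the basis set of the geometry's level. Here the calculation has a barrier of 11.8 kcal/mol in electronic energy above the reactant at its lowest located minimum at PBE0-D3(BJ)/def2-SVP//B3LYP-D3(BJ)/def2-SVP in the gas phase. The whole step then carries a reaction energy of -26.1 kcal/mol in electronic energy between the separate, relaxed molecules of the two sides at PBE0-D3(BJ)/def2-SVP//B3LYP-D3(BJ)/def2-SVP in the gas phase. Going from B3LYP-D3(BJ)/def2-SVP to PBE0-D3(BJ)/def2-SVP//B3LYP-D3(BJ)/def2-SVP, in electronic energy in the gas phase, raises the barrier, counted from the reactant at its lowest located minimum, by 3.3 kcal/mol.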